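`CO[C:1]([CH:5]=[CH2:9])=[CH2:8].O=C1C=C(F)C(=O)[CH:2]=[CH:6]1`

The ring of atoms in which the bonds change has six members at the saddle point, C1, C5, C9, C2, C6 and C8, in the step `CO[C:1]([CH:5]=[CH2:9])=[CH2:8].O=C1C=C(F)C(=O)[CH:2]=[CH:6]1>>CO[C:1]1=[CH:5][CH2:9][C@H:2]2C(=O)C(F)=CC(=O)[C@H:6]2[CH2:8]1`. As drawn, from left to right, this step is a Diels-Alder reaction.

Which atoms does each molecule bring? In `[CH2:9]=[CH:5][C:1](=[CH2:8])OC`, C1 carries the methoxy group and a double bond to C8, and a single bond joins it to C5, which has a double bond to C9. The ends of this chain are C8 and C9. In `O=C1[CH:6]=[CH:2]C(=O)C(F)=C1`, C2 and C6 share a ring double bond. The same ring holds two carbonyl groups, and the fluorine stands on its other double bond.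

Which bonds change on the way to the product? C9-C2 forms, and C8-C6 forms in the same step. C5-C1 rises to a double bond. C9-C5 drops to a single bond, C1-C8 drops to a single bond, and C2-C6 drops to a single bond. The transition state is exo.

Where do the structures come from? The saddle point and the minima on both sides were optimised at B3LYP-D3(BJ)/def2-SVP, and every other level here is a single point on those geometries. What follows is electronic energy at B3LYP-D3(BJ)/def2-SVP in the gas phase wherever nothing else is named, with each barrier counted from the separated molecules.

What does M06-2X/def2-TZVP do to the barrier? With B3LYP-D3(BJ)/def2-SVP as the reference, M06-2X/def2-TZVP//B3LYP-D3(BJ)/def2-SVP gives a barrier, counted from the separated molecules, that is 6.4 kcal/mol higher, in electronic energy in the gas phase.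

And what does PBE0-D3(BJ)/def2-TZVP do to it? From B3LYP-D3(BJ)/def2-SVP to PBE0-D3(BJ)/def2-TZVP//B3LYP-D3(BJ)/def2-SVP the barrier, counted from the separated molecules, moves by 0.0 kcal/mol, which counts as about the same; both barriers are in electronic energy in the gas phase.

How high is the barrier itself? The geometry's own level yields a barrier above the separated molecules, in electronic energy at B3LYP-D3(BJ)/def2-SVP in the gas phase that comes to 9.2 kcal/mol. Beside it the calculation places a barrier above the separated molecules, in electronic energy at M06-2X/def2-TZVP//B3LYP-D3(BJ)/def2-SVP in the gas phase that comes to 15.6 kcal/mol. The third figure is a barrier above the separated molecules, in electronic energy at PBE0-D3(BJ)/def2-TZVP//B3LYP-D3(BJ)/def2-SVP in the gas phase that comes to 9.2 kcal/mol.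

What separates the two sides of the step in energy? The computed answer opens with a reaction energy between the separate, relaxed molecules of the two sides, in electronic energy at B3LYP-D3(BJ)/def2-SVP in the gas phase that comes to -44.5 kcal/mol. Next comes a reaction energy between the separate, relaxed molecules of the two sides, in electronic energy at M06-2X/def2-TZVP//B3LYP-D3(BJ)/def2-SVP in the gas phase that comes to -43.2 kcal/mol. The third figure is a reaction energy between the separate, relaxed molecules of the two sides, in electronic energy at PBE0-D3(BJ)/def2-TZVP//B3LYP-D3(BJ)/def2-SVP in the gas phase that comes to -48.2 kcal/mol.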